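In `c1ccc(/[CH:2]=[CH:9]/[CH2:5][O:4][C:8]#[N:3])nc1>>c1ccc([C@H:2]([N:3]=[C:8]=[O:4])[CH:9]=[CH2:5])nc1` the bond to be made is N3-C2 and the bond to be broken is O4-C5. The step drawn here, read from left to right, is a [3,3]-sigmatropic rearrangement of an allylic cyanate or thiocyanate to an isocyanate or isothiocyanate. The step has one reactant and one product, with no other species drawn, and the two are isomers. The reactant, `[N:3]#[C:8][O:4][CH2:5]/[CH:9]=[CH:2]/c1ccccn1`, is a neutral molecule in which every reacting atom lies on one open chain: N3, C8, O4, C5, C9, C2. At one end of that chain stands the cyanate group, in which N3 is triply bonded to C8 and C8 is singly bonded to O4. O4 is joined to the methylene carbon C5, which carries two hydrogens. C5 is joined to C9, and C9 is doubly bonded to C2, with the double bond drawn trans. C9 and C2 each carry one hydrogen. The remaining substituent on C2 is a pyridine ring, attached through the ring carbon next to the ring nitrogen; none of its bonds changes in the step. The chain ends, N3 and C2, are the two atoms that become bonded, and O4-C5 lies in the middle of the chain. At the saddle point the reacting atoms form a ring of six atoms. Four other bonds change their order: C8-O4 rises to a double bond, C5-C9 rises to a double bond, N3-C8 passes from triple to double, and C9-C2 drops to a single bond. In the product, `[CH2:5]=[CH:9][C@@H:2]([N:3]=[C:8]=[O:4])c1ccccn1`, C2 now bears the nitrogen of an isocyanate group beside its hydrogen, the pyridine ring and C9; it is a stereocentre, drawn as one enantiomer. O4 is now the terminal atom of the isocyanate group, and C5 is the methylene end of a terminal double bond to C9. Gas phase, electronic energies, barriers from the reactant at its lowest located minimum; the geometries come from B3LYP-D3(BJ)/def2-SVP. At B3LYP/def2-SVP this step's barrier is 15.9 kcal/mol, at B3LYP-D3(BJ)/def2-SVP 13.3 kcal/mol: a move by -2.6 kcal/mol. Eight of ten of the 165 steps of its class computed alike show a move between -2.7 kcal/mol and -0.8 kcal/mol, with a median of -1.8 kcal/mol: this step lies inside that span. Add the class's median to a barrier at B3LYP/def2-SVP: in eight of ten or more of these steps the sum lay within 1.0 kcal/mol of the barrier at B3LYP-D3(BJ)/def2-SVP; on a next step of the class allow for as much. Held against this step: the sum, 14.1 kcal/mol, lies 0.8 kcal/mol from the barrier at B3LYP-D3(BJ)/def2-SVP, 13.3 kcal/mol: inside the allowance.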